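`[NH:2]=[NH+:7][NH-:8].C[C:3]#[CH:5]`

Look first at what hangs on the reacting atoms. A methyl group sits on C3 of the triple bond, and C5 at the other end carries a single hydrogen. The chain of three nitrogens has one hydrogen on each atom: N2 is drawn doubly bonded to N7, N7 carries the plus charge, and N8 at the other end carries the minus charge. Partner A is `[NH:2]=[NH+:7][NH-:8]`, which bears N2, N7 and N8, and partner B is `[CH:5]#[C:3]C`, which bears C3 and C5.

To get from these two to the product, two new bonds have to form: N2-C5 and N8-C3. That closes a ring of five atoms, holding all three nitrogens and both carbons of the triple bond. In the product C5-C3 is drawn as a double bond, and N2-N7 drops to a single bond. No atom is lost along the way.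

The forecaster mistook N8 for the strongly nucleophilic end of the chain, though N2 and N8 are equivalent by resonance and share the negative charge. On that premise, the lone pair on N8 should be high in energy, and N8 should lead the approach to C3. The forecaster thought the methyl group on C3 would ordinarily slow attack there. It reasoned that the negative nitrogen would outweigh that effect, so the N8-C3 bond should be the more advanced one. N2, taken as neutral on the same mistaken premise, should lag and close onto C5 later along the path, with the longer distance of the two. The forecaster argued that separated charges would make partner A very reactive, and that this should keep the barrier down. The forecaster guessed a figure for each forming distance and for the barrier.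

Now to the saddle point itself, where the reacting atoms form a ring of five. The optimised structure has N2-C5 at 2.13 Å and N8-C3 at 2.17 Å at the transition state. For comparison, the finished ring has an N2-C5 distance of 1.43 Å at the product end of the path and an N8-C3 distance of 1.43 Å. The blind forecast of 2.35 Å for N2-C5 at the transition state was 0.22 Å too long. Over on the carbon with the methyl group, the forecast of 2.15 Å for N8-C3 was 0.02 Å too short, which counts as a hit.

To judge how far these bonds have come, a word on the yardstick: the charges are IAO charges and the bond orders are of Wiberg's kind, in the IAO basis, at B3LYP-D3(BJ)/def2-SVP. The two new bonds stand at an N2-C5 bond order of 0.38 at the transition state and an N8-C3 bond order of 0.35. On partner B, the triple bond stands at a C5-C3 bond order of 2.47. The two forming bonds have made 34% of their change in bond order on average, and the saddle point is early. On the balance between the two new bonds, the blind forecast that N8-C3 would be further along than N2-C5 at the transition state does not hold: at the transition state, N2-C5 and N8-C3 are about equally far along. Along the path N2-C5 and N8-C3 change together, and along the path the bonds change in one stage. The structure at the top of the path carries a synchronicity of 0.97 at the transition state and a single imaginary frequency of 504i cm-1. Of the stretching of the two forming bonds in the imaginary mode, N2-C5 makes up 50%.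

What does it cost to get there? For the height of this step, barriers are counted from the complex of the two partners; unless something else is named they are given in electronic energy, in the gas phase, at ωB97M-V/def2-TZVP//B3LYP-D3(BJ)/def2-SVP. The calculation finds a 20.4 kcal/mol barrier in electronic energy above the complex of the two partners at ωB97M-V/def2-TZVP//B3LYP-D3(BJ)/def2-SVP in the gas phase. The blind forecast of 13.0 kcal/mol for the barrier in electronic energy above the complex of the two partners at ωB97M-V/def2-TZVP//B3LYP-D3(BJ)/def2-SVP in the gas phase was 7.4 kcal/mol too low.

On the choice of medium, going from the gas phase to the SMD (solvation model based on density) continuum model of acetonitrile at B3LYP-D3(BJ)/def2-SVP, in electronic energy, raises the barrier, counted from the separated molecules, by 2.8 kcal/mol. Toluene gives a second case: going from the gas phase to the SMD (solvation model based on density) continuum model of toluene at B3LYP-D3(BJ)/def2-SVP, in electronic energy, moves the barrier, counted from the separated molecules, by 0.9 kcal/mol, which counts as about the same.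

And where does the step end? The ring closes with a reaction energy of -48.9 kcal/mol in electronic energy between the minima at the two ends of the path at ωB97M-V/def2-TZVP//B3LYP-D3(BJ)/def2-SVP in the gas phase.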